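`N[C:7](N)=[NH:1].C[CH2:4][OH:9]`

Guanidine has two amino groups on C7, beside the imine nitrogen N1 that bears one hydrogen, and ethanol has a methyl group and two hydrogens on C4, beside the hydroxyl oxygen O9: `N[C:7](N)=[NH:1].C[CH2:4][OH:9]>>C[CH:4]=[O:9].N[CH:7](N)[NH2:1]`

The steps classed with this one are steps that start from two molecules, taken from a public data set and computed anew; they share one pattern of bonds with it: a carbon-hydrogen bond forms, a hydrogen-nitrogen bond forms, a carbon-hydrogen bond breaks, a hydrogen-oxygen bond breaks, a carbon-oxygen single bond becomes a double bond and a carbon-nitrogen double bond becomes a single bond. The sorting looks at the changing bonds and at which of them share an atom, at nothing beyond in the molecules; the members hold up to 8 non-hydrogen atoms.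

Of the two hydrogens on C4, the one named H4 is the one that moves, and H9 is the hydrogen of the hydroxyl group on O9. H4 passes from C4 to C7: the H4-C4 bond breaks and the C7-H4 bond forms. H9 passes from O9 to N1: the H9-O9 bond breaks and the N1-H9 bond forms. C4-O9 rises to a double bond, and C7-N1 drops to a single bond. At the saddle point the reacting atoms C7, N1, H9, O9, C4 and H4 form a ring of six atoms. The step makes acetaldehyde, whose C4 bears the methyl group, one hydrogen and a doubly bonded O9, along with a new compound in which C7 bears the former H4 and three amino groups, N1 among them with H9 as its new hydrogen.

Barriers from the separated molecules, in electronic energy, in the gas phase, on geometries optimised at B3LYP-D3(BJ)/def2-SVP. This step's barrier is 34.0 kcal/mol at B3LYP/def2-SVP and 28.7 kcal/mol at B3LYP-D3(BJ)/def2-SVP: it moves by -5.3 kcal/mol. That move has a median of -4.7 kcal/mol in its class (31 steps computed alike) and runs from -5.7 kcal/mol to -3.8 kcal/mol in eight of ten: this step lies inside that span. With the median of the class added, the barrier at B3LYP/def2-SVP met the one at B3LYP-D3(BJ)/def2-SVP within 1.0 kcal/mol in eight of ten or more of the counted steps; the same sum and allowance serve for a next step computed alike. Left as it stands, this step's 34.0 kcal/mol at B3LYP/def2-SVP lies 5.3 kcal/mol from its barrier at B3LYP-D3(BJ)/def2-SVP; with the median added the sum reads 29.3 kcal/mol and misses by 0.6 kcal/mol: within the allowance. The 31 steps counted include this step.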